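On seeing `CCC(C)(O)CC(N)=O` beside `CCC(N)(O)CC(C)=O`, the forecaster thought of an ethyl group changing its carbon while a hydroxyl hydrogen changes its oxygen. The labelled reaction is `C[CH2:8][C:5](C)(C[C:6](N)=[O:2])[OH:7]>>C[CH2:8][C:6](N)(C[C:5](C)=[O:7])[OH:2]`. Read off the drawn structures, four bonds are exchanged: C8-C6 forms, O2-H7 forms, C5-C8 breaks and O7-H7 breaks. The six reacting atoms C8, C5, O7, H7, O2 and C6 make up a ring at the transition state.

The forecaster reasoned that a saturated alkyl group is a poor migrating group, and it reasoned that the partial bonds to the migrating carbon would be weak. The barrier should therefore be very high in the forecaster's view. The forecaster thought that the hydroxyl oxygen would push electron density into the emerging carbonyl group, and it thought that the amide oxygen would be basic enough to take up the hydrogen. These two aids were expected to reduce the cost somewhat, but the forecaster judged that they would fall short of making the step easy. On the product, the forecaster argued that turning an amide into a carbinolamine should cost stabilisation, while the ketone gained from the tertiary alcohol was expected to repay only part of it. The product should then lie above the reactant, so the forecaster concluded that the transition state would be late. From that, the forecaster inferred that the hydrogen would sit closer to the accepting oxygen than to the donating one. The forming oxygen-hydrogen bond was expected to be short, and the breaking one was expected to be stretched.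

The geometry comes before any energy. The saddle point shows lengths of 2.36 Å for C8-C6 and 1.04 Å for O2-H7 and 2.30 Å for C5-C8 and 1.51 Å for O7-H7 at the transition state. For the electronic description a convention is needed: charges are IAO charges and bond orders are Wiberg bond orders in the IAO basis, at B3LYP-D3(BJ)/def2-SVP on the data set's geometries. On the two bonds to the hydrogen: O2-H7 has made 77% of its change in bond order at the transition state, and O7-H7 has made 79% of its change in bond order. On the two bonds to the migrating carbon: C5-C8 has made 67% of its change in bond order, and C8-C6 has made 30% of its change in bond order. The calculation also gives a C5-O7 bond order of 1.51 and a C6-O2 bond order of 1.24 for the two carbon-oxygen bonds. Across the four exchanged bonds, on average the four forming and breaking bonds stand at 63% of their change in bond order.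

The energies need their convention as well: energies are given in electronic energy at B3LYP-D3/TZVP in the gas phase, unless something else is named, and a barrier is counted from the reactant as the data set optimised it on its own. The RGD1 data set gives the energies, at B3LYP-D3/TZVP; ours, on the set's geometries, are the bond orders and charges, at B3LYP-D3(BJ)/def2-SVP; the set assigned the saddle point to this reaction with a trained classifier, and it reports no path followed from it at a DFT level. For the forward direction the calculation gives a 72.2 kcal/mol barrier in electronic energy at B3LYP-D3/TZVP in the gas phase (above the reactant as the data set optimised it on its own). The two sides differ by a reaction energy of 15.1 kcal/mol in electronic energy at B3LYP-D3/TZVP in the gas phase (between the molecules of the two sides, each as the data set optimised it on its own). For the way back the calculation gives a reverse barrier of 57.1 kcal/mol in electronic energy at B3LYP-D3/TZVP in the gas phase (above the product as the data set optimised it on its own).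

The verdicts can now be set down item by item. On the character of the saddle point: the blind forecast that the transition state would be late holds: this is a late transition state. On the bond between the hydrogen and the accepting oxygen: the blind forecast of 1.10 Å for O2-H7 at the transition state came out 0.06 Å too long, which counts as a hit. On the bond between the hydrogen and the donating oxygen: the forecast of 1.35 Å for O7-H7 came out 0.16 Å too short. On the height of the barrier: the blind forecast of 56.0 kcal/mol for the barrier in electronic energy at B3LYP-D3/TZVP in the gas phase (above the reactant as the data set optimised it on its own) came out 16.2 kcal/mol too low.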